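Take `C1CC1[N+:1](=[CH2:3])[O-:6].C[N:7]=[CH2:2]>>C[N:7]1[CH2:3][N:1](C2CC2)[O:6][CH2:2]1` and name the bonds that have to be made and broken. The step drawn here, read from left to right, is a 1,3-dipolar cycloaddition of a nitrone to an imine.

Which bonds are new? C3-N7 forms and O6-C2 forms: two new bonds, each joining an atom of one molecule to an atom of the other. And which bonds break? As drawn, none does: every pair of atoms bonded on the left is still bonded on the right. What you see instead are two double bonds that lose an order: C3-N1 drops to a single bond, and N7-C2 drops to a single bond.

Now take the molecules in turn. What is the nitrone? It is `[CH2:3]=[N+:1]([O-:6])C1CC1`, with N1 at its centre. N1 carries the formal positive charge and has three neighbours: the methylene carbon C3, joined by the double bond; the oxygen O6, joined by a single bond and carrying the formal negative charge; and a cyclopropyl group. The imine is `[CH2:2]=[N:7]C`, in which N7 bears a methyl group and is double-bonded to the methylene carbon C2.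

What sits at the reacting atoms? C3 and C2 each bear two hydrogens and nothing else, and O6 is a terminal oxygen. The two substituents, cyclopropyl and methyl, stand on the nitrogens N1 and N7.

What do you get? The product `C[N:7]1[CH2:2][O:6][N:1](C2CC2)[CH2:3]1` has a new ring of five atoms, with C3 now between the two nitrogens and C2 between N7 and O6. Each nitrogen now bears three single bonds.

On geometries from B3LYP-D3(BJ)/def2-SVP throughout: electronic energies in the gas phase, with barriers from the separated molecules. This step's numbers are for its exo transition state, which lies above the endo one. +2.6 kcal/mol: by so much this step's barrier moves from B3LYP-D3(BJ)/def2-SVP, 12.2 kcal/mol, to ωB97M-V/def2-TZVP, 14.8 kcal/mol. The 47 steps of its class computed alike show +3.1 kcal/mol in the median for that change, eight of ten between +2.1 kcal/mol and +4.1 kcal/mol: this step lies inside that span. What to allow for on a next step of this class computed alike: 1.0 kcal/mol around the barrier at B3LYP-D3(BJ)/def2-SVP with the class's median added, as in eight of ten or more of these steps. For this step too the sum came within the allowance: 15.3 kcal/mol, 0.5 kcal/mol from its barrier at ωB97M-V/def2-TZVP; without the median added the miss is 2.6 kcal/mol; this step is itself among the 47 steps counted.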